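Begin at the reactant end of the path, before any bond has started to change. Take the reaction as drawn, with labels on the reacting atoms, and read it with me from left to right: `FC(F)[C@@H:3]1[CH:5]=[CH:1][CH:2]=[CH:7]1>>FC(F)[C:3]1=[CH:5][CH:1]=[CH:2][CH2:7]1`. As drawn, from left to right, this step is a [1,5]-sigmatropic hydrogen shift.

What do you have on the left? You have a five-membered ring of carbon atoms, a cyclopentadiene. Walk around it and you meet C3, C5, C1, C2 and C7, and C7 is bonded back to C3. The ring holds two double bonds, one between C5 and C1 and one between C2 and C7, and a single bond joins C1 to C2. Which ring carbon stands outside both double bonds? That is C3. It carries two things: the hydrogen H3 and a difluoromethyl group, which is a carbon with two fluorines and a hydrogen of its own. C5, C1, C2 and C7 each carry one hydrogen and nothing else.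

Now follow H3. On the right you find it on C7, and C3 has lost it. H3-C7 forms and H3-C3 breaks, which makes one new bond to hydrogen and one lost. C3 and C7 are neighbours in the ring, so the hydrogen ends up on the ring atom directly beside its old one.

What happens to the rest of the ring? C3-C5 rises to a double bond, and C1-C2 rises to a double bond. C5-C1 drops to a single bond, and C2-C7 drops to a single bond. You are left with a five-membered ring with two double bonds again, built from the same atoms, so the product is an isomer of the reactant.

What do the reacting atoms bear on the right? C7 now carries two hydrogens, the former H3 and the one it held on the left, and it is the ring carbon outside both double bonds. C3 carries the difluoromethyl group and no hydrogen, and it is an end of a double bond. The group stays on C3 from one side of the arrow to the other, and none of its bonds is among those that change. C7, the atom that receives H3, bears no group besides hydrogen.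

A bond's progress is the share made of its change in Wiberg bond order from end to end of the path; the energies, electronic, in the gas phase, at B3LYP-D3(BJ)/def2-SVP, count from the minimum at the reactant end of the path. 27.0 kcal/mol is the barrier, -0.8 kcal/mol the reaction energy. The saddle point has H3-C7 at 1.32 Å (bond order 0.44) and H3-C3 at 1.32 Å (bond order 0.43). There the two forming and breaking bonds have come 50% of their way on the mean; in its class, 508 steps computed alike, the median is 49% and eight of ten lie between 47% and 51%: this step lies at the upper edge of that span, within a point of its end. Cut in two at their median reaction energy, -3.4 kcal/mol, these steps stand so: the half with the lower reaction energies has its saddle points at a median of 49%, the other half at 50%: within a point of each other: in this class the two halves do not part; this step is of the half with the higher reaction energies. Beside two other classes computed alike, from the most downhill on, each with its median reaction energy and the median of how far the bonds have come at its saddle points: 196 steps of the kind a retro-Diels-Alder loss of dinitrogen from the bicyclic adduct of an azine and an alkene: -35.2 kcal/mol, 39%; 97 steps of the kind a transfer of two hydrogens from an amine borane to a carbonyl group: -15.3 kcal/mol, 38%; this step's own class, 508 steps: -3.4 kcal/mol, 49%. On a next step of this step's class allow for 2 points to either side of the class's median: eight of ten or more of its steps lie within that.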